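Start from the drawing and trust nothing beyond it: `C/[CH:5]=[CH:10]/Cl.Fc1cc(F)cc([C:9](=[O:6])[O:8][OH:1])c1>>C[C@@H:5]1[C@@H:10](Cl)[O:1]1.Fc1cc(F)cc([C:9]([OH:6])=[O:8])c1`. C5 bears a methyl group and C10 bears a chlorine, and these two carbons share the double bond. O1 bears H1 and is joined to O8, which is joined to C9. C9 also carries O6 and a ring with two fluorines.

As drawn, from left to right, this step is an epoxidation of an alkene by a peracid (the Prilezhaev reaction).

As drawn, C5-O1, C10-O1 and H1-O6 form, while O1-H1 and O1-O8 break. C5-C10 drops to a single bond; on the acid side, O8-C9 rises to a double bond and C9-O6 drops to a single bond.

What might one infer from these structures alone? The forecaster reasoned that the chlorine on C10 would raise the barrier and that the two fluorines would lower it slightly. It reasoned that C10-O1 would be forming while O1-H1 stayed intact, and that the proton would move afterwards. The forecaster argued that the electron-poor alkene would push the transition state toward the middle of the path. The forecaster pictured a path that would run in two stages through one saddle, with oxygen transfer and then proton migration and peroxide rupture.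

Two conventions must stand before any number can be weighed. The level is B3LYP-D3(BJ)/def2-SVP in the gas phase and the energies are given in electronic energy, unless something else is named; a barrier is counted from the complex of the two partners. The bond orders are of Wiberg's kind, in the IAO basis.

How far does O1 stand from C5 and C10 near the start of the stretch? 2% into the stretch of the path in which the bonds change, the electronic energy at B3LYP-D3(BJ)/def2-SVP in the gas phase stands at 7.8 kcal/mol above the complex of the two partners; C5-O1 is 2.36 Å long (bond order 0.05), C10-O1 is 2.52 Å long (0.05), H1-O6 is 1.72 Å long (0.10), O1-H1 is 1.00 Å long (0.75), O1-O8 is 1.49 Å long (0.91).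

Where on this stretch does the transition state lie? The transition state lies at 39% of the stretch of the path in which the bonds change.

How high is that saddle? The calculation puts it at a 27.3 kcal/mol barrier in electronic energy above the complex of the two partners at ωB97M-V/def2-TZVP//B3LYP-D3(BJ)/def2-SVP in the gas phase. The path's own figure is a 17.7 kcal/mol barrier in electronic energy above the complex of the two partners at B3LYP-D3(BJ)/def2-SVP in the gas phase. The blind forecast of 18.0 kcal/mol for the barrier in electronic energy above the complex of the two partners at B3LYP-D3(BJ)/def2-SVP in the gas phase lies 0.3 kcal/mol over the calculated value and counts as a hit. Turning to the saddle's place, the blind forecast that the transition state would be central does not hold: judged by how far the bond changes have come at the transition state, 28% on average (under 40% early, over 60% late), the transition state is early; the per cent of the stretch says where it lies on the way, which is another measure.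

Now the bonds at O1, one pair at a time. Does C5-O1 keep pace with C10-O1? Along the path C5-O1 changes before C10-O1. Where does each reach its midpoint? C5-O1 is half changed at 46% of the stretch of the path in which the bonds change, and C10-O1 is half changed at 67% of that stretch.

Does C10-O1 keep pace with the breaking O1-O8? Along the path C10-O1 lags behind O1-O8. And does H1 leave O1 as it reaches O6? Along the path H1-O6 and O1-H1 change together. Does O1-H1 wait for O1-O8? Along the path O1-H1 lags behind O1-O8.

For the sequence of C10-O1 and O1-H1, the blind forecast that C10-O1 would change before O1-H1 along the path stays open: the calculation does not settle it. The forecast that the path would run in two stages does not hold: the path has a single stage.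

How much of O1-O8 and O1-H1 is left near the close of the stretch? 99% into the stretch of the path in which the bonds change, the electronic energy at B3LYP-D3(BJ)/def2-SVP in the gas phase stands at 28.5 kcal/mol below the complex of the two partners; C5-O1 is 1.45 Å long (bond order 0.91), C10-O1 is 1.70 Å long (0.79), H1-O6 is 1.01 Å long (0.70), O1-H1 is 1.61 Å long (0.16), O1-O8 is 2.31 Å long (0.02).

The point at 99% of that stretch is not the path's end: its energy stands 31.5 kcal/mol above the minimum at the product end of the path. The step has a reaction energy of -60.0 kcal/mol in electronic energy between the minima at the two ends of the path at B3LYP-D3(BJ)/def2-SVP in the gas phase.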